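`C[C:7](C)=[S+:4][O-:8].CC[C:9]#[C:5]C`

One group differs between the two reactions, and it sits on C9: ethyl in one member, tert-butyl in the other. Everything else is said to be common to both, and that claim deserves a look at the structures. The shared partner is `C[C:7](C)=[S+:4][O-:8]`, with C7 double-bonded to S4 and O8 attached to S4. The alkynes are `CC[C:9]#[C:5]C` and `CC(C)(C)[C:9]#[C:5]C`, each with a methyl group on C5. The ethyl reaction as drawn is `C[C:7](C)=[S+:4][O-:8].CC[C:9]#[C:5]C>>CC[C:9]1=[C:5](C)[O:8][S:4][C:7]1(C)C`. Two bonds form, C7-C9 and O8-C5, and a ring of five atoms closes: C7, S4, O8, C5 and C9. C9-C5, drawn triple in the alkyne, stands double in the ring, and C7-S4, drawn double in the partner, stands single. The changed group is therefore attached directly to an atom that gains a bond.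

What has to be known, then? How high is the barrier in each member? What happens at C9, where the group sits, and what happens at C5, the other end of the alkyne, where nothing was altered?

Start with the barrier. Unless something else is named, an energy here is an electronic energy at ωB97M-V/def2-TZVP on geometries from B3LYP-D3(BJ)/def2-SVP in the gas phase, and a barrier is counted from the complex of the two partners. Across the pair, from the ethyl member to the tert-butyl member the barrier in electronic energy above the complex of the two partners at ωB97M-V/def2-TZVP//B3LYP-D3(BJ)/def2-SVP in the gas phase goes up by 4.1 kcal/mol, from 30.1 kcal/mol to 34.2 kcal/mol.

A barrier names no bond, though. The geometry at each saddle point has to be inspected, and in both members the reacting atoms form a ring of five atoms there. The group stands on C9. The bond to check next is C7-C9. How long is it at each saddle point? C7-C9 at the transition state of the ethyl member, 2.25 Å, is shorter than that bond at the transition state of the tert-butyl member, 2.36 Å.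

That is one new bond of two, and a careful reader wants the other as well. O8-C5 reaches the alkyne at C5, the carbon with the methyl group. What length does it have in each member? O8-C5 at the transition state of the tert-butyl member, 2.09 Å, is shorter than that bond at the transition state of the ethyl member, 2.17 Å.

Length is one measure; how far each bond has come through its own change is another, and that measure needs a definition. The bond orders are of Wiberg's kind, in the IAO basis, at B3LYP-D3(BJ)/def2-SVP. On that measure, the two members are about the same in the share of its change in bond order that C7-C9 has made and the share of its change in bond order that O8-C5 has made, all at the transition state. Where does each saddle point stand along its path? The transition state is early in both members.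

The end of the path needs checking too. The products are `CCC1=C(C)OSC1(C)C` and `CC1=C(C(C)(C)C)C(C)(C)SO1`, each holding the new ring. The reaction energy in electronic energy between the minima at the two ends of the path at ωB97M-V/def2-TZVP//B3LYP-D3(BJ)/def2-SVP in the gas phase for the ethyl member, -38.2 kcal/mol, is lower than that for the tert-butyl member, -32.4 kcal/mol.

One question is left: how far do the barriers hang on the method? The method used for the geometries offers energies of its own. The calculation arrives at a 23.2 kcal/mol barrier in electronic energy above the complex of the two partners at B3LYP-D3(BJ)/def2-SVP in the gas phase for the ethyl member. Beside it stands a 27.0 kcal/mol barrier in electronic energy above the complex of the two partners at B3LYP-D3(BJ)/def2-SVP in the gas phase for the tert-butyl member.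

Which bond length at the transition state goes with the barrier in this pair?

In this pair the lower barrier in electronic energy above the complex of the two partners at ωB97M-V/def2-TZVP//B3LYP-D3(BJ)/def2-SVP in the gas phase goes with the shorter C7-C9 distance at the transition state.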